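The groups around the reacting atoms can be read off the drawing: `[C@@H]1(N(C[CH:2][C@@H]([C@@H]1O)N=C(N)N)C(C(CC)CC)=O)NC(C)=O.[CH2:7]=[CH:3]C#N>>C(#N)[CH:3][CH2:7][C@H:2]1[C@@H]([C@H](O)[C@H](N(C(C(CC)CC)=O)C1)NC(C)=O)N=C(N)N`. C2 belongs to the six-membered ring of the substrate and carries one hydrogen and an unpaired electron. One ring neighbour of C2 bears the guanidine group; the other is a methylene group joined to the ring nitrogen, which is part of an amide. In the acrylonitrile, C7 is the terminal methylene carbon and C3 carries the cyano group.

The change drawn is an attack of a carbon radical on an alkene that bears an acceptor group.

Which bonds change? C2-C7 forms, and C7-C3 falls to a single bond. In the product, the unpaired electron stands on C3, beside the cyano group.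

How long are C2-C7 and C7-C3 in the transition structure? The optimised structure shows C2-C7 of length 2.29 Å at the saddle and a C7-C3 distance of 1.36 Å at the saddle. For comparison, the two bonds stand at a C2-C7 distance of 1.54 Å at the end of the path and a C7-C3 distance of 1.49 Å at the product end, with C7-C3 at 1.33 Å at the reactant end.

Energies come next: gas-phase free energy (298 K, 1 atm, low modes after Grimme) is meant, measured from the complex of the two partners. Coordinates and energies were computed with OrbMol v2 (a neural network potential).

How high does the barrier lie? The computation returns a 6.7 kcal/mol barrier. Only one starting conformer and arrangement of the partners was followed.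

Where does the step end? Its balance is a -24.4 kcal/mol reaction energy, from start to end of the path. The potential imitates ωB97M-V in def2-TZVPD.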